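Question: for the step `CCC=[C:3]=[O:5].C[C:6](F)=[C:7]=O>>CC/C=[C:3]1\[O:5][C:7](=O)[C@@:6]1(C)F`, what does "the barrier" mean, and what value does it take in each kind of energy?

C6-C3 and C7-O5 are the two bonds that have to be made. C6-C7 drops to a single bond, and so does C3-O5. In `CCC=[C:3]=[O:5]`, C3 and O5 are the doubly bonded pair that reacts, and C3 also keeps its double bond to the carbon that carries the ethyl group. In `C[C:6](F)=[C:7]=O`, C6 bears the methyl group and the fluorine atom, while C7 keeps its oxygen atom. The product carries a four-membered ring.

As drawn, from left to right, this step is a [2+2] cycloaddition of two ketenes to a 4-alkylidene beta-lactone (the diketene type).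

How high is the saddle point of this step, and in which direction does each correction move the number? Each value below belongs to the same saddle point; what changes is the quantity compared. Barriers are counted from the separated molecules; unless something else is named they are given in electronic energy, in the gas phase, at ωB97M-V/def2-TZVP//B3LYP-D3(BJ)/def2-SVP.

The answer starts from the bare electronic energy. For this step the calculation finds a barrier in electronic energy above the separated molecules at ωB97M-V/def2-TZVP//B3LYP-D3(BJ)/def2-SVP in the gas phase that comes to 14.0 kcal/mol.

Zero-point energy is the next term to bring in. With this term the step has a barrier in electronic energy with zero-point energy above the separated molecules at ωB97M-V/def2-TZVP//B3LYP-D3(BJ)/def2-SVP in the gas phase that comes to 15.0 kcal/mol. Going from electronic energy to electronic energy with zero-point energy at B3LYP-D3(BJ)/def2-SVP in the gas phase moves the barrier, counted from the separated molecules, by 0.9 kcal/mol, which counts as about the same.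

The enthalpy of activation is the difference in enthalpy between the saddle point and the reactants, which adds to the electronic energy the zero-point energy, the thermal energy of the molecular motions and a pressure-volume term. What does it come to for this step? The computed answer is a barrier in enthalpy above the separated molecules at ωB97M-V/def2-TZVP//B3LYP-D3(BJ)/def2-SVP in the gas phase that comes to 14.4 kcal/mol. Going from electronic energy to enthalpy at B3LYP-D3(BJ)/def2-SVP in the gas phase moves the barrier, counted from the separated molecules, by 0.4 kcal/mol, which counts as about the same.

Free energy comes next, with every vibration treated as harmonic. Here the step has a barrier in free energy (harmonic, 1 atm) above the separated molecules at ωB97M-V/def2-TZVP//B3LYP-D3(BJ)/def2-SVP in the gas phase that comes to 27.3 kcal/mol. Going from electronic energy to free energy (harmonic, 1 atm) at B3LYP-D3(BJ)/def2-SVP in the gas phase raises the barrier, counted from the separated molecules, by 13.3 kcal/mol.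

What becomes of this number once the low vibrational modes are handled separately? The step then shows a barrier in free energy (low modes after Grimme, 1 atm) above the separated molecules at ωB97M-V/def2-TZVP//B3LYP-D3(BJ)/def2-SVP in the gas phase that comes to 28.1 kcal/mol.

The standard state is the remaining choice, and it applies to each treatment of the low modes. For the harmonic vibrations the calculation gives a barrier in free energy (harmonic, 1 M) above the separated molecules at ωB97M-V/def2-TZVP//B3LYP-D3(BJ)/def2-SVP in the gas phase that comes to 25.4 kcal/mol. For the separately handled low modes the step has a barrier in free energy (low modes after Grimme, 1 M) above the separated molecules at ωB97M-V/def2-TZVP//B3LYP-D3(BJ)/def2-SVP in the gas phase that comes to 26.2 kcal/mol. Going from electronic energy to free energy (low modes after Grimme, 1 M) at B3LYP-D3(BJ)/def2-SVP in the gas phase raises the barrier, counted from the separated molecules, by 12.1 kcal/mol.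

Where does the step lead? It ends at the product `CC/C=C1\OC(=O)[C@@]1(C)F`. One computed value for this change is a reaction energy of -36.3 kcal/mol in electronic energy between the minima at the two ends of the path at B3LYP-D3(BJ)/def2-SVP in the gas phase. The final value is a reaction energy of -39.5 kcal/mol in electronic energy between the minima at the two ends of the path at ωB97M-V/def2-TZVP//B3LYP-D3(BJ)/def2-SVP in the gas phase.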